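`[Rh+2:3]<-1<-2<-3<-4([O:5]C(=[O:4])C)(<-[c]5([c-]4(C)[c]1([c]3([c]25C)C)C)C)<-[n:6]1c(cnc2ccccc21)-c1[cH:1]csc1>>[Rh+2:3]<-1<-2<-3<-4<-5([c:1]6cscc6-c6[n:6]5c5ccccc5nc6)(<-[O:5]=C(C)[OH:4])<-[c]5([c]1([c-]2(C)[c]4([c]35C)C)C)C`

Start at the benzene ring at the far end of the quinoxaline and walk across the fused ring to N6, which sits on Rh3. Beside N6, on the side away from the benzene ring, a carbon carries a thiophene ring, and the thiophene carbon next to that link is C1, which holds H1. At the start C1 touches Rh3, a contact that is not drawn. In the starting complex Rh3 carries pentamethylcyclopentadienyl and acetate. O5 is the acetate oxygen on the metal, and O4 is its carbonyl oxygen. The step is a carbon-hydrogen cleavage at rhodium in which a bound carboxylate takes the hydrogen. As drawn, Rh3-C1 and H1-O4 form, and C1-H1 breaks. Energies and geometries were produced by a neural network potential named OrbMol v2.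

The forecaster saw the drawing, the kind of step and a note on the starting form, and no number. It read the metal as a cationic rhodium centre held by an electron-rich ring, N6 and a singly bound acetate, and with C1 already leaning in, it took the costly work of opening the acetate and bringing the carbon-hydrogen bond to the metal as paid. That left, in its view, a short internal proton transfer to O4 through a six-membered arrangement. It judged C1 fairly acidic and its bond to H1 further polarised by the cationic metal, allowed only a little strain from the crowded ring and the rigid chelate, and called for a low barrier. It pictured an early to central saddle point, with the new metal-carbon bond almost formed and H1 shared about evenly between C1 and O4. In the product it saw a strong metal-carbon bond in a five-membered ring, with acetic acid held through O5, and it judged that the two new bonds outweighed the lost carbon-hydrogen bond and the stronger donation of the acetate, which made the step moderately downhill.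

How much does the hydrogen transfer cost? OrbMol v2 aims to copy ωB97M-V/def2-TZVPD, and a small network taught at this level on like steps corrected the electronic energies. The system holds a single positive charge overall, and no counterion was included. Energies are gas-phase electronic energy, counted from the first minimum. The path crosses a saddle point 5.7 kcal/mol above the start. The barrier is that of a single initial conformer. On the barrier the forecaster offered 7.0 kcal/mol, which is 1.3 kcal/mol too high. The step ends 9.8 kcal/mol below its start. On end minus start the forecaster gave -7.0 kcal/mol, which is 2.8 kcal/mol too high. The electronic energies include no zero-point energy, and a hydrogen moves in this step. The start is the form with one carboxylate arm free, and the cost of reaching it from the chelate is left out.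

How far along is the metal-carbon bond at the saddle point? Rh3-C1 stands at 2.23 Å at the top of the barrier, against 2.59 Å in the starting form and 2.04 Å in the final form. The forecast of 2.18 Å for Rh3-C1 at the saddle point turned out 0.05 Å too short. And the hydrogen? C1-H1 moves from 1.09 Å in the starting form to 1.31 Å at the top of the barrier. For C1-H1 in the transition state the guess stood at 1.35 Å, 0.04 Å too long. At the top of the barrier H1-O4 is 1.35 Å, in the final form 0.99 Å. The angle C1-H1-O4 is 168° at the top of the barrier. In the starting form Rh3-O5 is 2.04 Å, at the top of the barrier 2.10 Å, in the final form 2.17 Å. In the final form Rh3, C1, the thiophene carbon beside it, the quinoxaline carbon and N6 make a five-membered ring. The angle N6-Rh3-C1 is 77° at the top of the barrier and 78° in the final form. The angle O5-Rh3-C1 measures 100° at the top of the barrier.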